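In `CNC(=O)[C@H:5](C)/[CH:4]=[CH:3]\[CH:9]=[CH2:1]>>CNC(=O)/[C:5](C)=[CH:4]/[CH:3]=[CH:9]\[CH3:1]`, one bond has to be made, H5-C1, and one has to be broken, H5-C5. As drawn, from left to right, this step is a [1,5]-sigmatropic hydrogen shift.

The reactant is an open-chain amide with one stereocentre, C5. That carbon bears four groups: H5, a methyl group, the carbonyl carbon of a methylamide group, and C4. The chain beyond C5 consists of C4, C3, C9 and C1. C4 and C3 share a double bond, drawn cis, with C5 and C9 on the same side of it. C3 and C9 share a single bond, and C9 and C1 share a second double bond, so these four carbons make up a conjugated diene. Its terminal atom, C1, is a methylene carbon with two hydrogens. The carbon that gives up H5 and the carbon that receives it therefore stand at the two ends of a five-carbon stretch, with C4, C3 and C9 between them.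

Besides H5-C1 and H5-C5, four carbon-carbon bonds change in the same step. C5-C4 rises to a double bond and C3-C9 rises to a double bond, while C4-C3 drops to a single bond and C9-C1 drops to a single bond.

The product is again an open-chain amide and again a conjugated diene, now with its new double bonds at C5-C4 and C3-C9. The one at C3-C9 is drawn cis, and across the one at C5-C4 the carbonyl carbon and C3 are drawn trans. C1 is now a methyl carbon that bears the former H5. C5 bears no hydrogen, and its stereocentre is lost.

Both barriers count from the reactant at its lowest located minimum, at B3LYP-D3(BJ)/def2-SVP in the gas phase, with geometries and harmonic frequencies of that level; in this class one molecule passes through the saddle point. The energy that vibrations keep at absolute zero, the zero-point energy, differs between starting point and saddle point: that difference is added. 34.6 kcal/mol in electronic energy, 31.7 kcal/mol with zero-point energy: a correction of -2.9 kcal/mol. 610 reactions counted for the class: a median correction of -3.0 kcal/mol, four in five between -3.5 kcal/mol and -2.4 kcal/mol. A margin of 0.6 kcal/mol around the electronic barrier less 3.0 kcal/mol took in at least four in five of these reactions: keep it for a further reaction. For this reaction the median correction gives 31.6 kcal/mol, the computed barrier 31.7 kcal/mol: a gap of 0.1 kcal/mol, inside the margin.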